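`CC[N-:7]/[N+:4](C)=[N:9]/C.FC(F)[C:3]#[CH:2]`

Five reacting atoms make up the ring in which the bonds change at the saddle point: N7, N4 and N9 from one molecule, C2 and C3 from the other. The step as drawn is `CC[N-:7]/[N+:4](C)=[N:9]/C.FC(F)[C:3]#[CH:2]>>CC[N:7]1[N:4](C)[N:9](C)[CH:2]=[C:3]1C(F)F`. As drawn, from left to right, this step is a 1,3-dipolar cycloaddition of an azimine to an alkyne.

The azimine `CC[N-:7]/[N+:4](C)=[N:9]/C` is an open chain of three nitrogen atoms. At one end stands N7, which carries an ethyl group and the formal negative charge. In the middle stands N4, which carries a methyl group and the formal positive charge. At the other end stands N9, which carries a second methyl group and is joined to N4 by the double bond of the chain. The alkyne `[CH:2]#[C:3]C(F)F` has three carbon atoms. Its triple bond joins C2, a terminal carbon with one hydrogen, to C3, which carries the difluoromethyl group. The two fluorine atoms are bonded to the carbon next to C3, outside the reacting atoms.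

The new bonds join the ends of the nitrogen chain to the ends of the triple bond. N9-C2 forms between the methyl-bearing nitrogen and the hydrogen-bearing carbon. N7-C3 forms between the ethyl-bearing nitrogen and the carbon with the difluoromethyl group. No bond breaks. N9-N4 drops to a single bond, and C2-C3 goes from a triple bond to a double bond. N7-N4 is drawn as a single bond on both sides of the arrow. The product `CC[N:7]1[C:3](C(F)F)=[CH:2][N:9](C)[N:4]1C` is a neutral five-membered ring of three nitrogen atoms in a row and two carbon atoms, and the formal charges of N7 and N4 are gone from its drawing.

In this class two molecules meet at the saddle point; level, geometries and harmonic frequencies: B3LYP-D3(BJ)/def2-SVP, gas phase; both barriers count from the separated molecules. The energy that vibrations keep at absolute zero, the zero-point energy, differs between starting point and saddle point: that difference is added. 9.3 kcal/mol in electronic energy, 10.6 kcal/mol with zero-point energy: a correction of +1.3 kcal/mol. 338 reactions of the class are counted: their median correction is +1.0 kcal/mol, and four of five run from +0.7 kcal/mol to +1.3 kcal/mol. For a further reaction of the class: its electronic barrier plus 1.0 kcal/mol, margin 0.3 kcal/mol: enough in at least four of five counted reactions. For this reaction the sum is 10.3 kcal/mol, the computed barrier 10.6 kcal/mol: a gap of 0.3 kcal/mol, inside the margin.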